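Which bonds have to be made and broken in `COC(OC)[C:6]1=[C:4](OC)[CH2:1][N:2]=[N:7][CH2:5]1>>COC(OC)[C:6]([C:4](OC)=[CH2:1])=[CH2:5].[N:7]#[N:2]`, and what should I allow for on the barrier of a step of this kind?

Two bonds have to break, C5-N7 and C1-N2, and the rest of the change lies among bonds already in place: C5-C6 rises to a double bond, C4-C1 rises to a double bond, N2-N7 rises to a triple bond, and C6-C4 drops to a single bond. The step drawn here, read from left to right, is a retro-Diels-Alder loss of dinitrogen from a 3,6-dihydropyridazine to a diene.

Take the reactant slowly. It is a six-membered ring of four carbons and two nitrogens, read round as C6, C4, C1, N2, N7, C5 and back to C6. The ring holds two double bonds, C6-C4 and N2-N7, and these are separated on each side by one methylene carbon: C1 stands between C4 and N2, and C5 stands between C6 and N7. Neither nitrogen bears a substituent, and C1 and C5 each bear two hydrogens. The substituents sit on the carbon-carbon double bond. C4 bears one methoxy group, joined through its oxygen. C6 bears a side chain, a carbon that carries one hydrogen and two methoxy groups, and the bonds of that side chain stay as drawn on both sides of the arrow. The two halves of the ring differ as drawn: C1 is attached to the carbon with the methoxy group, and C5 to the carbon with the side chain.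

What is new on the right: the ring is gone, dinitrogen stands free, and the open-chain diene has C1 and C5 as its two methylene ends.

On geometries from B3LYP-D3(BJ)/def2-SVP throughout: electronic energies in the gas phase, with barriers from the reactant at its lowest located minimum. The barrier of this step: 9.9 kcal/mol at B3LYP-D3(BJ)/def2-SVP; 9.4 kcal/mol at B3LYP-D3(BJ)/def2-TZVP; the move, -0.5 kcal/mol. Among the 326 steps of its class computed alike the median move is -1.7 kcal/mol; between -2.0 kcal/mol and -1.2 kcal/mol lie eight of ten: this step lies over the upper end of that span. For a next step of this class computed alike: add the class's median to the barrier at B3LYP-D3(BJ)/def2-SVP and allow for 0.5 kcal/mol: so near the sum came to the barrier at B3LYP-D3(BJ)/def2-TZVP in eight of ten or more of these steps. On this step itself 9.9 kcal/mol with the median added gives 8.2 kcal/mol, 1.2 kcal/mol from the 9.4 kcal/mol at B3LYP-D3(BJ)/def2-TZVP: outside that allowance.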